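Which bonds change when this pyrone meets this bromoalkyne, and how far can I carry a figure from this step to the next one of its kind?

Let us start from the drawing, left side to right: `CO[c:3]1[cH:1][cH:7]oc(=O)[cH:8]1.C[C:9]#[C:5]Br>>CO[C:3]1=[CH:1][C@H:7]2OC(=O)[C@@H:8]1[C:9](C)=[C:5]2Br`. As drawn, from left to right, this step is a Diels-Alder reaction of a 2-pyrone with an alkyne.

The left side holds two molecules. The first, `CO[c:3]1[cH:1][cH:7]oc(=O)[cH:8]1`, is a pyrone ring with a methoxy group on C3. Two of its ring carbons react: C7 carries a hydrogen and is joined to the ring oxygen, while C8 carries a hydrogen and is joined to the carbonyl carbon and to C3. The second molecule, `C[C:9]#[C:5]Br`, is a bromoalkyne: C5 carries the bromine, C9 carries the methyl group, and a triple bond joins them.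

The right side holds one molecule, `CO[C:3]1=[CH:1][C@H:7]2OC(=O)[C@@H:8]1[C:9](C)=[C:5]2Br`, a bridged bicycle. Two bonds are new: C8-C9 forms and C7-C5 forms. A double bond now joins C9 and C5. C8-C3 and C1-C7 each drop to a single bond, and C3-C1 rises to a double bond. C7 now has single bonds to its hydrogen, the ring oxygen, C1 and C5. C8 has single bonds to its hydrogen, the carbonyl carbon, C3 and C9.

Both levels are run on one set of geometries, from B3LYP-D3(BJ)/def2-SVP; electronic energies in the gas phase are used throughout; a reaction energy is the difference between the separate, relaxed molecules of the two sides. The reaction energy of this step is -30.2 kcal/mol at B3LYP/def2-SVP, -39.8 kcal/mol at B3LYP-D3(BJ)/def2-SVP; the shift is -9.6 kcal/mol. Among the 389 steps counted for this class, the same change of level shifts the reaction energy by -9.0 kcal/mol in the median, by -10.6 kcal/mol to -7.8 kcal/mol in eight of ten; this step is among those counted and lies inside that span. On a further step of the class, the estimate of the reaction energy at B3LYP-D3(BJ)/def2-SVP is the value at B3LYP/def2-SVP less 9.0 kcal/mol, give or take 1.6 kcal/mol, that span's farthest reach from its median; the margin is on the shift between the two levels alone, not on how accurate either level is. For this step the rule yields -30.2 kcal/mol less 9.0 kcal/mol, that is -39.2 kcal/mol; the calculation at B3LYP-D3(BJ)/def2-SVP has -39.8 kcal/mol; the difference, 0.6 kcal/mol, is inside the margin.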